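Take the bonds that have to change in `COCC(=O)[N:1]=[S@:3](C)[CH2:7][CH:6]=[C:5](C)C>>COCC(=O)[N:1]([S:3]C)[C:5](C)(C)[CH:6]=[CH2:7]`: C5-N1 forms and C7-S3 breaks. C6-C7 rises to a double bond, and C5-C6 and N1-S3 drop to single bonds. What do you see at the two ends? On the left, S3 carries a methyl group and the chain through C7, and N1 carries a carbonyl group. On the right, N1 still holds S3, and it also holds C5, which carries two methyl groups and a vinyl group. C7 is now a terminal methylene.

As drawn, from left to right, this step is a [2,3] rearrangement of an allyl sulfilimine to an N-allyl sulfenamide.

So what do you want to know? How high is the saddle point between these two structures? Does its height depend on the kind of energy you quote? From which point do you count it? One saddle point can carry several correct numbers, and you will meet them one at a time.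

Fix the convention before any number. What follows is electronic energy at ωB97M-V/def2-TZVP on geometries from B3LYP-D3(BJ)/def2-SVP in the gas phase, with each barrier counted from the reactant at its lowest located minimum, wherever nothing else is named. On that footing, the step has a barrier of 25.7 kcal/mol at ωB97M-V/def2-TZVP//B3LYP-D3(BJ)/def2-SVP in the gas phase, in electronic energy, above the reactant at its lowest located minimum.

Now walk through the kinds of energy. Where does the barrier stand once zero-point energy comes in? You read a barrier of 24.5 kcal/mol at ωB97M-V/def2-TZVP//B3LYP-D3(BJ)/def2-SVP in the gas phase, in electronic energy with zero-point energy, above the reactant at its lowest located minimum. As a direct shift, at B3LYP-D3(BJ)/def2-SVP in the gas phase, electronic energy with zero-point energy in place of electronic energy lowers the barrier, counted from the reactant at its lowest located minimum, by 1.2 kcal/mol. And enthalpy? Here the step shows a barrier of 24.2 kcal/mol at ωB97M-V/def2-TZVP//B3LYP-D3(BJ)/def2-SVP in the gas phase, in enthalpy, above the reactant at its lowest located minimum. Taken as a shift, at B3LYP-D3(BJ)/def2-SVP in the gas phase, enthalpy in place of electronic energy lowers the barrier, counted from the reactant at its lowest located minimum, by 1.5 kcal/mol.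

What about free energy? In the harmonic treatment, the step has a barrier of 25.4 kcal/mol at ωB97M-V/def2-TZVP//B3LYP-D3(BJ)/def2-SVP in the gas phase, in free energy (harmonic, 1 atm), above the reactant at its lowest located minimum. Set beside the electronic value, at B3LYP-D3(BJ)/def2-SVP in the gas phase, free energy (harmonic, 1 atm) in place of electronic energy moves the barrier, counted from the reactant at its lowest located minimum, by 0.3 kcal/mol: the two values count as about the same.

Next come the low modes. The treatment after Grimme places the entropy of each vibration between that of a harmonic oscillator and that of a free rotor, the softer vibrations sitting closer to the rotor, while zero-point energy and enthalpy stay harmonic. With that treatment you have a barrier of 25.1 kcal/mol at ωB97M-V/def2-TZVP//B3LYP-D3(BJ)/def2-SVP in the gas phase, in free energy (low modes after Grimme, 1 atm), above the reactant at its lowest located minimum.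

The standard state comes next. Moving to the other standard state, harmonic free energy gives a barrier of 25.4 kcal/mol at ωB97M-V/def2-TZVP//B3LYP-D3(BJ)/def2-SVP in the gas phase, in free energy (harmonic, 1 M), above the reactant at its lowest located minimum. With the low modes treated after Grimme, the step has a barrier of 25.1 kcal/mol at ωB97M-V/def2-TZVP//B3LYP-D3(BJ)/def2-SVP in the gas phase, in free energy (low modes after Grimme, 1 M), above the reactant at its lowest located minimum.

Now the starting point. Every barrier so far is counted from the same place. The minimum at the reactant end of the path is a starting point of its own. Counted from there, the step has a barrier of 17.0 kcal/mol at ωB97M-V/def2-TZVP//B3LYP-D3(BJ)/def2-SVP in the gas phase, in electronic energy, above the minimum at the reactant end of the path.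

Where does the step lead? The step has a -19.6 kcal/mol reaction energy at ωB97M-V/def2-TZVP//B3LYP-D3(BJ)/def2-SVP in the gas phase, in electronic energy, between the minima at the two ends of the path. The calculation also gives a -24.8 kcal/mol reaction energy at B3LYP-D3(BJ)/def2-SVP in the gas phase, in electronic energy, between the minima at the two ends of the path.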